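The groups at the reacting atoms can be read straight off the drawing: `C[N+:4](=[CH2:9])[N-:8]C(=O)C(F)(F)F.CS(=O)(=O)/[CH:1]=[CH:2]/C>>CS(=O)(=O)[C@H:1]1[N:8](C(=O)C(F)(F)F)[N:4](C)[CH2:9][C@@H:2]1C`. As drawn, from left to right, this step is a 1,3-dipolar cycloaddition of an azomethine imine to an alkene.

The first molecule, `C[N+:4](=[CH2:9])[N-:8]C(=O)C(F)(F)F`, has a chain of three atoms, C9, N4 and N8. C9 is a methylene end, double-bonded to N4. N4 carries a methyl group and a formal plus charge, and it is singly bonded to N8. N8 carries the formal minus charge and a trifluoroacetyl group, attached through its carbonyl carbon. The second molecule, `CS(=O)(=O)/[CH:1]=[CH:2]/C`, has a C1-C2 double bond, drawn trans. C1 carries a methylsulfonyl group, joined through sulfur, and one hydrogen. C2 carries a methyl group and one hydrogen.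

On the product side stands one molecule, `CS(=O)(=O)[C@H:1]1[N:8](C(=O)C(F)(F)F)[N:4](C)[CH2:9][C@@H:2]1C`, built from both of these. Its ring has five atoms: three carbons and two nitrogens. Two bonds form: C9-C2, joining the methylene end to the methyl-bearing carbon, and N8-C1, joining the acylated nitrogen to the sulfonyl-bearing carbon. C9-N4 drops to a single bond, and C2-C1 drops to a single bond. Both formal charges are gone on the product side, where N4 and N8 are neutral. C1 and C2 are stereocentres in the product, each drawn with a set configuration.

One set of geometries, optimised at B3LYP-D3(BJ)/def2-SVP, serves both levels; by reaction energy is meant the difference between the separate, relaxed molecules of the two sides; electronic energies in the gas phase are used throughout. At B3LYP/def2-SVP this step's reaction energy is -40.1 kcal/mol; at B3LYP-D3(BJ)/def2-SVP it is -52.4 kcal/mol, a shift of -12.3 kcal/mol. Over 238 counted steps of this class, the median shift is -8.8 kcal/mol, with eight of ten between -10.7 kcal/mol and -7.3 kcal/mol; this step is among those counted and lies under that span. Given a further step of the class, take 8.8 kcal/mol off the value at B3LYP/def2-SVP, and the result estimates that step's reaction energy at B3LYP-D3(BJ)/def2-SVP, with a margin of 1.9 kcal/mol (how far that span reaches from its median); what the margin covers is the shift's spread among the counted steps, not the error of either level. Worked on this step, -40.1 kcal/mol less 8.8 kcal/mol makes -48.9 kcal/mol; the value computed at B3LYP-D3(BJ)/def2-SVP is -52.4 kcal/mol; the two values lie 3.5 kcal/mol apart, outside the margin.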